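Bonds to make and break, read from `C[CH:9]=[C:7]=O.O=[C:1]=[CH:4]Cl>>C[C@H:9]1[C:7](=O)[C@H:4](Cl)[C:1]1=O`: C9-C1 forms, C7-C4 forms, C9-C7 drops to a single bond, C4-C1 drops to a single bond. No bond is lost altogether, and no atom leaves: everything on the left of the equation reappears on the right.

The step drawn here, read from left to right, is a [2+2] cycloaddition of two ketenes to a cyclobutane-1,3-dione.

Taking the molecules one at a time. On the left is `C[CH:9]=[C:7]=O`, methylketene. C7 is its central carbon, double-bonded to oxygen and to C9, and C9 carries a methyl group and one hydrogen. Next to it stands `O=[C:1]=[CH:4]Cl`, chloroketene. C1 is its central carbon, double-bonded to oxygen and to C4, and C4 carries a chlorine and one hydrogen.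

Worth writing down who joins whom, since that's the easy thing to get crossed. Each central carbon bonds to the outer carbon of the other molecule: C1 to the methyl-bearing C9, C7 to the chlorine-bearing C4. Two central carbons never meet in this equation, and neither do the two outer carbons.

What's new in the product, `C[C@H:9]1[C:7](=O)[C@H:4](Cl)[C:1]1=O`, is a four-membered all-carbon ring, running C9, C7, C4, C1 and back to C9. C7 and C1 are now ring ketone carbons opposite each other, each still double-bonded to its oxygen. C9 now bears methyl and hydrogen between two ring carbons, and C4 bears chlorine and hydrogen the same way. Both are drawn as stereocentres with a specified configuration.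

Counted from the separated molecules: electronic energies, gas phase, geometries from B3LYP-D3(BJ)/def2-SVP throughout. This step's barrier reads 7.8 kcal/mol at B3LYP-D3(BJ)/def2-SVP and 11.4 kcal/mol at ωB97M-V/def2-TZVP, a move by +3.6 kcal/mol. That move has a median of +4.6 kcal/mol in its class (99 steps computed alike) and runs from +3.6 kcal/mol to +5.9 kcal/mol in eight of ten: this step lies at the lower edge of that span. What to allow for on a next step of this class computed alike: 1.3 kcal/mol around the barrier at B3LYP-D3(BJ)/def2-SVP with the class's median added, as in eight of ten or more of these steps. This step's own sum, 12.4 kcal/mol, misses its barrier at ωB97M-V/def2-TZVP by 1.0 kcal/mol: within the allowance; with nothing added the two barriers lie 3.6 kcal/mol apart; this step is one of the 99 steps counted.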